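Note to self, for rereading. On seeing the structures the forecaster pictured a concerted double transfer of hydrogen, with two hydrogens of one molecule moving to the two carbons of the other. Partner A is `[CH3:4][CH2:3]C#N`, which bears H4, C3, C4 and H3, and partner B is `[CH2:1]=[C:7](O)O`, which bears C1 and C7. Reading the drawing: C7 carries two hydroxyl groups and is double bonded to C1, while C3 carries the cyano group and is singly bonded to C4. C7-H3 and C1-H4 form, and H3-C3 and H4-C4 break. C3-C4 rises to a double bond and C7-C1 drops to a single bond. The reacting atoms make a ring of six atoms at the transition state.

The forecaster argued that the transfer should be costly because two strong carbon-hydrogen bonds would loosen at once while the new bonds would be only partly made. The hydroxyl groups on C7 were thought to push electron density onto C1, and that was expected to make C1 a good acceptor for H4. The cyano group on C3 was thought to weaken H3-C3 and to stabilize the developing conjugated system. A barrier above the pre-reaction complex was expected from weighing that cost against these helps. The forecaster expected the two transfers to be fairly synchronous. C1-H4 and H3-C3 should each stand at a length short of complete formation or cleavage, and the transition state should be central.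

Now the calculation. The path has a single stage, and the saddle point carries a single imaginary frequency of 1583i cm-1. What do the frontier orbitals look like? Partner A has the HOMO of partner A at -8.9 eV at B3LYP-D3(BJ)/def2-SVP and the LUMO of partner A at 0.6 eV at B3LYP-D3(BJ)/def2-SVP. Partner B has the HOMO of partner B at -6.2 eV at B3LYP-D3(BJ)/def2-SVP and the LUMO of partner B at 0.9 eV at B3LYP-D3(BJ)/def2-SVP. Between the two, the gap from the HOMO of partner B to the LUMO of partner A at B3LYP-D3(BJ)/def2-SVP, 6.8 eV, is smaller than the gap from the HOMO of partner A to the LUMO of partner B at B3LYP-D3(BJ)/def2-SVP, 9.8 eV.

How much does each partner pay to reach the saddle point? Energies are given in electronic energy at ωB97M-V/def2-TZVP//B3LYP-D3(BJ)/def2-SVP in the gas phase, unless something else is named, and a barrier is counted from the complex of the two partners. The electronic distortion energy of partner B at B3LYP-D3(BJ)/def2-SVP in the gas phase, 25.9 kcal/mol, is smaller than that of partner A, 53.0 kcal/mol. Against that cost stands an electronic interaction energy of -29.0 kcal/mol between the two distorted partners at the transition state at B3LYP-D3(BJ)/def2-SVP in the gas phase. The 53.0 kcal/mol of electronic energy to distort partner A, the 25.9 kcal/mol of electronic energy to distort partner B and the electronic interaction energy of -29.0 kcal/mol between them add up to the barrier of 49.9 kcal/mol in electronic energy above the separated molecules at B3LYP-D3(BJ)/def2-SVP in the gas phase. The calculation puts the step at a 65.5 kcal/mol barrier in electronic energy above the complex of the two partners at ωB97M-V/def2-TZVP//B3LYP-D3(BJ)/def2-SVP in the gas phase. The blind forecast of 41.0 kcal/mol for the barrier in electronic energy above the complex of the two partners at ωB97M-V/def2-TZVP//B3LYP-D3(BJ)/def2-SVP in the gas phase was 24.5 kcal/mol too low. For the step as a whole there is a reaction energy in electronic energy between the minima at the two ends of the path at ωB97M-V/def2-TZVP//B3LYP-D3(BJ)/def2-SVP in the gas phase that comes to 6.2 kcal/mol.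

On to the ring itself. The optimised structure has C1-H4 measuring 1.43 Å at the transition state, with C1-H4 measuring 1.10 Å at the product end of the path. The blind forecast of 1.35 Å for C1-H4 at the transition state was 0.08 Å too short, which counts as a hit. On the breaking side the saddle point has H3-C3 measuring 1.42 Å, set beside H3-C3 measuring 1.10 Å at the reactant end of the path. The blind forecast of 1.38 Å for H3-C3 at the transition state was 0.04 Å too short, which counts as a hit. The other two bonds of the ring stand at C7-H3 measuring 1.31 Å and H4-C4 measuring 1.33 Å.

How far have the hydrogens moved? For the numbers on that, the bond orders are of Wiberg's kind, in the IAO basis and the charges are IAO charges, at B3LYP-D3(BJ)/def2-SVP. The forming pair shows C7-H3 with a bond order of 0.50 at the transition state and C1-H4 with a bond order of 0.43. The breaking pair shows H3-C3 with a bond order of 0.41 and H4-C4 with a bond order of 0.52. In the carbon frame there is C3-C4 with a bond order of 1.28 and C7-C1 with a bond order of 1.27. Between the molecules, partner A has given up 0.07 e of charge at the transition state, and partner B has taken up 0.07 e of charge at the transition state. C7-H3 has made 54% of its change in bond order at the transition state, and C1-H4 has made 45% of its change in bond order. H3-C3 has made 55% of its change in bond order, and H4-C4 has made 45% of its change in bond order. Along the path H3-C3 and H4-C4 change together. The four forming and breaking bonds have made 50% of their change in bond order on average at the transition state. The blind forecast that the transition state would be central holds: the saddle point is central.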